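Question: for the step `F[C:3]F.FC(F)[C:6]1=[CH:7]CCCC1>>FC(F)[C@:6]12CCCC[C@H:7]1[C:3]2(F)F`, which bonds change between the labelled atoms, and what does the calculation say of this step and of a further step of its class?

Answer: C3 carries two fluorine atoms and nothing else; C6 carries the difluoromethyl group and a ring methylene; C7 carries one hydrogen and a ring methylene. The step drawn here, read from left to right, is an addition of a singlet carbene to an alkene (cyclopropanation). The left side holds two molecules. One is difluorocarbene, `F[C:3]F`, a carbon with two bonds. The other, `FC(F)[C:6]1=[CH:7]CCCC1`, is a cyclohexene, a six-membered carbon ring with one double bond in the ring. That double bond joins C6 to C7. The right side holds one molecule, `FC(F)[C@:6]12CCCC[C@H:7]1[C:3]2(F)F`, in which a three-membered ring is fused to a six-membered ring, the two rings sharing two carbons. Two bonds form, C3-C6 and C3-C7, and both end at the carbene carbon. C6-C7 drops to a single bond, and no bond breaks. C3, C6 and C7 make up the new ring, and C6-C7 is the edge it shares with the carbon ring of the alkene. C3 now has four bonds, two to fluorine and two to carbon. C6 and C7 are drawn as stereocentres on the right side.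

Both levels are run on one set of geometries, from B3LYP-D3(BJ)/def2-SVP; reaction energies are differences between the separate, relaxed molecules of the two sides; the comparison is of electronic energies in the gas phase. This step's reaction energy is -49.4 kcal/mol at B3LYP/def2-SVP and -53.7 kcal/mol at B3LYP-D3(BJ)/def2-SVP; the shift is -4.3 kcal/mol. Among the 134 steps counted for this class, the same change of level shifts the reaction energy by -4.2 kcal/mol in the median, by -7.1 kcal/mol to -3.4 kcal/mol in eight of ten; this step, one of those counted, lies inside that span. As to a further step of the class, take 4.2 kcal/mol off the value at B3LYP/def2-SVP, and the result estimates that step's reaction energy at B3LYP-D3(BJ)/def2-SVP, with a margin of 2.9 kcal/mol, that span's farthest reach from its median; that margin is on the change of level alone. For this step the rule yields -49.4 kcal/mol less 4.2 kcal/mol, that is -53.6 kcal/mol; the calculation at B3LYP-D3(BJ)/def2-SVP has -53.7 kcal/mol; the difference, 0.1 kcal/mol, is inside the margin.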